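How does the ketene `CS[CH:3]=[C:6]=O` add to the aldehyde `Fc1cc(F)cc([CH:7]=[O:2])c1`, and where along the path does the transition state lie?

The answer starts at the reactant end of the path, with the two molecules as drawn. In the ketene, C3 carries a hydrogen and the methylthio group and is double-bonded to C6. C6 in turn is double-bonded to its own oxygen. In the aldehyde, C7 carries a hydrogen and the difluorophenyl ring and is double-bonded to O2.

The product is `CS[C@H:3]1[C:6](=O)[O:2][C@@H:7]1c1cc(F)cc(F)c1`, which holds a four-membered ring. Going round that ring one meets C3, C6, O2 and C7. Two bonds form to close it, C3-C7 and C6-O2. C3-C6 drops to a single bond, and C7-O2 drops to a single bond. C6 keeps its own oxygen as a carbonyl group, O2 becomes the ring oxygen, and the methylthio group and the difluorophenyl ring stay on their carbons. C3 ends up bearing sulfur, hydrogen and two ring neighbours, and C7 bears the aryl ring, hydrogen and two ring neighbours.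

Three questions are open. How high is the barrier? Where on the path does the transition state lie? Do the two new bonds change together, or one after the other?

Two conventions apply to everything that comes next. Barriers are counted from the complex of the two partners; unless something else is named they are given in electronic energy, in the gas phase, at B3LYP-D3(BJ)/def2-SVP. Charges are IAO charges and bond orders are Wiberg bond orders in the IAO basis.

The atoms to watch along the path are the two pairs that end up bonded, C3 with C7 and C6 with O2. At 2% of the stretch of the path in which the bonds change the electronic energy at B3LYP-D3(BJ)/def2-SVP in the gas phase is 10.6 kcal/mol above the complex of the two partners, with C3-C7 at 2.89 Å (bond order 0.02), C6-O2 at 2.22 Å (0.10).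

The next thing to look for is the top of the climb. The transition state comes at 25% of the stretch of the path in which the bonds change. The climb comes out as a barrier of 17.3 kcal/mol in electronic energy above the complex of the two partners at B3LYP-D3(BJ)/def2-SVP in the gas phase. Right beside it stands a barrier of 24.1 kcal/mol in electronic energy above the complex of the two partners at ωB97M-V/def2-TZVP//B3LYP-D3(BJ)/def2-SVP in the gas phase.

How far have the bond changes come at that top? Judged by how far the bond changes have come, the transition state is early. Which of the two new bonds has come further there? C6-O2 is further along than C3-C7 at the transition state.

The remaining question concerns the whole path, and it begins with the number of its stages. The path runs in one stage. Within that stage, each new bond can be placed by its own progress. C6-O2 reaches half of its change at 26% of the stretch of the path in which the bonds change, and C3-C7 reaches half of its change at 67% of that stretch. As for the sequence, along the path C3-C7 lags behind C6-O2.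

What remains to look at is the product end of the stretch, with the same two pairs of atoms. At 100% of the stretch of the path in which the bonds change the electronic energy at B3LYP-D3(BJ)/def2-SVP in the gas phase is 5.0 kcal/mol below the complex of the two partners, with C3-C7 at 1.70 Å (bond order 0.87), C6-O2 at 1.37 Å (1.01).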